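`CC(C)[C@@:2]1(F)[CH:5]=[CH:1][C:4]1=O`

A: Take C4-C2, the ring bond that has to break in `CC(C)[C@@:2]1(F)[CH:5]=[CH:1][C:4]1=O>>CC(C)/[C:2](F)=[CH:5]\[CH:1]=[C:4]=O`.

B: And the other bonds? Does anything join two atoms that were apart?

A: Nothing does. C4-C2 is the one bond lost. C4-C1 rises to a double bond, C5-C2 rises to a double bond, and C1-C5 drops to a single bond.

B: Read me the ring as drawn.

A: Four carbons, C2, C5, C1 and C4, make a four-membered ring. C4 carries the oxygen, and C2 carries the fluorine and the isopropyl group. Those two groups stay on C2 in the open chain, where C4 is joined by double bonds to C1 and to the oxygen.

A: The step drawn here, read from left to right, is an electrocyclic ring opening of a cyclobutenone to a vinylketene.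

B: Where do the structures come from?

A: The saddle point and the minima on both sides were optimised at B3LYP-D3(BJ)/def2-SVP. Every other level is a single-point energy on those structures.

B: Then three things are open. How high is the saddle point at the geometry's own level? What does each other level give for it? And how far does each of those numbers stand from the first?

A: The level is B3LYP-D3(BJ)/def2-SVP in the gas phase and the energies are given in electronic energy, unless something else is named; a barrier is counted from the reactant at its lowest located minimum. For this step the calculation finds a 25.0 kcal/mol barrier in electronic energy above the reactant at its lowest located minimum at B3LYP-D3(BJ)/def2-SVP in the gas phase.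

B: Now the other levels, one functional after another, each basis set in turn.

A: The first entry comes to a 23.9 kcal/mol barrier in electronic energy above the reactant at its lowest located minimum at B3LYP-D3(BJ)/def2-TZVP//B3LYP-D3(BJ)/def2-SVP in the gas phase. The next functional, with its first basis set, brings a 28.4 kcal/mol barrier in electronic energy above the reactant at its lowest located minimum at M06-2X/6-311+G(d,p)//B3LYP-D3(BJ)/def2-SVP in the gas phase. With its second basis set the saddle point stands at a 28.0 kcal/mol barrier in electronic energy above the reactant at its lowest located minimum at M06-2X/def2-TZVP//B3LYP-D3(BJ)/def2-SVP in the gas phase. The last entry gives a 28.8 kcal/mol barrier in electronic energy above the reactant at its lowest located minimum at ωB97X-D/def2-TZVP//B3LYP-D3(BJ)/def2-SVP in the gas phase.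

B: Now the two ends of the step. What lies between the ring and the open chain, level by level?

A: The geometry's own level has a reaction energy of -6.3 kcal/mol in electronic energy between the separate, relaxed molecules of the two sides at B3LYP-D3(BJ)/def2-SVP in the gas phase. Next stands a reaction energy of -8.0 kcal/mol in electronic energy between the separate, relaxed molecules of the two sides at B3LYP-D3(BJ)/def2-TZVP//B3LYP-D3(BJ)/def2-SVP in the gas phase. The following entry is a reaction energy of -3.9 kcal/mol in electronic energy between the separate, relaxed molecules of the two sides at M06-2X/6-311+G(d,p)//B3LYP-D3(BJ)/def2-SVP in the gas phase. Then comes a reaction energy of -5.4 kcal/mol in electronic energy between the separate, relaxed molecules of the two sides at M06-2X/def2-TZVP//B3LYP-D3(BJ)/def2-SVP in the gas phase. The list closes with a reaction energy of -3.5 kcal/mol in electronic energy between the separate, relaxed molecules of the two sides at ωB97X-D/def2-TZVP//B3LYP-D3(BJ)/def2-SVP in the gas phase.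

B: Back to the saddle point. How far does each barrier stand from the first one, in the same order of levels?

A: In electronic energy in the gas phase, the change from B3LYP-D3(BJ)/def2-SVP to B3LYP-D3(BJ)/def2-TZVP//B3LYP-D3(BJ)/def2-SVP lowers the barrier, counted from the reactant at its lowest located minimum, by 1.1 kcal/mol.

B: And the next two?

A: In electronic energy in the gas phase, the change from B3LYP-D3(BJ)/def2-SVP to M06-2X/6-311+G(d,p)//B3LYP-D3(BJ)/def2-SVP raises the barrier, counted from the reactant at its lowest located minimum, by 3.4 kcal/mol. In electronic energy in the gas phase, the change from B3LYP-D3(BJ)/def2-SVP to M06-2X/def2-TZVP//B3LYP-D3(BJ)/def2-SVP raises the barrier, counted from the reactant at its lowest located minimum, by 3.0 kcal/mol.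

B: That leaves one.

A: In electronic energy in the gas phase, the change from B3LYP-D3(BJ)/def2-SVP to ωB97X-D/def2-TZVP//B3LYP-D3(BJ)/def2-SVP raises the barrier, counted from the reactant at its lowest located minimum, by 3.8 kcal/mol.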